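Question: how high is the barrier for the addition of `CC(C)(C)[CH:6]=[N+:5]=[N-:7]` to `[CH2:4]=[CH:1]SC` at each of three levels of theory, all taken on one set of optimised structures?

At the saddle point the reacting atoms C6, N5, N7, C1 and C4 form a ring of five atoms. Read from the labelled reaction, `CC(C)(C)[CH:6]=[N+:5]=[N-:7].CS[CH:1]=[CH2:4]>>CS[C@@H:1]1[N:7]=[N:5][C@@H:6](C(C)(C)C)[CH2:4]1`, the chain C6, N5, N7 belongs to `CC(C)(C)[CH:6]=[N+:5]=[N-:7]`, where C6 carries the tert-butyl group, N5 the formal positive charge and N7 the formal negative charge. The pair C1 and C4 belongs to `CS[CH:1]=[CH2:4]`, where C1 carries the methylthio group and C4 is the methylene end. Two bonds form: C6-C4 is a new bond, and N7-C1 is a new bond. C6-N5 drops to a single bond, and C4-C1 drops to a single bond. The product `CS[C@H]1C[C@H](C(C)(C)C)N=N1` bears no formal charge, and its tert-butyl and methylthio groups stand on the two ring carbons next to the nitrogen atoms.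

The structures of the saddle point and of the minima on both sides were optimised at B3LYP-D3(BJ)/def2-SVP; the other two levels are single points on these structures. What does the dispersion term do to the barrier? What does the change to ωB97X-D/def2-SVP do to it? How high is the barrier at each level?

For every energy that comes now, the level is B3LYP-D3(BJ)/def2-SVP in the gas phase and the energies are given in electronic energy, unless something else is named; a barrier is counted from the separated molecules.

The shifts come before the barriers. For the dispersion term, at B3LYP-D3(BJ)/def2-SVP, in electronic energy, the D3(BJ) dispersion term lowers the barrier, counted from the separated molecules, by 8.3 kcal/mol. For the second change of level, set against B3LYP-D3(BJ)/def2-SVP, ωB97X-D/def2-SVP//B3LYP-D3(BJ)/def2-SVP raises the barrier, counted from the separated molecules, by 3.3 kcal/mol, both in electronic energy in the gas phase.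

Now the barriers themselves: on the geometries optimised at B3LYP-D3(BJ)/def2-SVP, the saddle point's and those of the minima on both sides, the barrier in electronic energy above the separated molecules in the gas phase comes to 8.8 kcal/mol at B3LYP-D3(BJ)/def2-SVP, 17.1 kcal/mol at B3LYP/def2-SVP and 12.1 kcal/mol at ωB97X-D/def2-SVP.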